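`CC(C)(C)/[CH:2]=[CH:7]\[CH2:3][SiH3:1]`

A tert-butyl group sits on C2 and a silyl group, Si1 with its three hydrogens, sits on C3 in `CC(C)(C)/[CH:2]=[CH:7]\[CH2:3][SiH3:1]`. Between those two carbons stands C7, which carries one hydrogen and is joined to C2 by a cis double bond; C2 has one hydrogen of its own and C3 has two. Read plainly, the molecule is a silane with a three-carbon alkene chain on silicon, and that chain ends in the tert-butyl group. One molecule goes in and one comes out, with no second partner. Silicon moves from one end of the chain to the other: the Si1-C3 bond breaks and the Si1-C2 bond forms. The alkene moves with it: C3-C7 rises to a double bond and C7-C2 drops to a single bond. What is new in `CC(C)(C)[C@@H:2]([CH:7]=[CH2:3])[SiH3:1]` is a terminal vinyl group made of C7 and C3, and a stereocentre at C2, which now bears silicon, the tert-butyl group, one hydrogen and that vinyl group.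

This reaction's class has a card (a summary in numbers, counted over reactions of one class), which rests on 33 reactions of our own computing; each is, as drawn, a 1,3-silyl shift of an allylsilane; without exception they start from an (E)- or (Z)-3-substituted allylsilane with three hydrogens on silicon, an (E)-3-substituted allyldimethylsilane, or an (E)-crotylsilane with two hydrogens and an aryl or tert-butyl group on silicon. The level is ωB97M-V/def2-TZVP//B3LYP-D3(BJ)/def2-SVP in the gas phase, the energies are electronic, and a barrier counts from the minimum at the reactant end of the path. The card's barriers: median 47.1 kcal/mol; eight in ten from 45.4 kcal/mol to 49.9 kcal/mol. For a member left out, the estimate by the others' median lies 1.8 kcal/mol from its calculated barrier on the mean; it comes within two kcal/mol for 76% of the members. Estimated from the other members alone, this reaction's barrier is 47.0 kcal/mol. This reaction's barrier from the calculation itself is 50.1 kcal/mol. Against the card's middle eight tenths this barrier lies over the span's upper end. 3.1 kcal/mol too low: so the estimate came out, a miss larger than the card's mean error of 1.8 kcal/mol. At the saddle point, Si1-C2: between 2.29 Å and 2.40 Å in eight of ten of the card's reactions, 2.36 Å by the card's estimate, 2.36 Å in the calculation; Si1-C3: between 2.33 Å and 2.49 Å in eight of ten of the card's reactions, 2.39 Å by the card's estimate, 2.33 Å in the calculation.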